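Student: How high is the barrier for joining `O=[C:9]=[CH:1]Br` to `COC(C[CH:4]=[O:7])OC`, and how much does the number differ from level to level?

Tutor: Start with the bonds. Two bonds form, C1-C4 and C9-O7. C1-C9 drops to a single bond, and C4-O7 drops to a single bond. Now read the two molecules. In `O=[C:9]=[CH:1]Br`, C1 carries the bromine and is doubly bonded to C9, and C9 is doubly bonded to its own oxygen as well. In `COC(C[CH:4]=[O:7])OC`, the aldehyde carbon C4 is doubly bonded to O7, and a methylene group links C4 to a carbon bearing two methoxy groups. In the product `COC(C[C@H:4]1[O:7][C:9](=O)[C@H:1]1Br)OC`, the atoms C4, C1, C9 and O7 make a four-membered ring, with the bromine still on C1.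

The saddle point and the minima on both sides were optimised at B3LYP-D3(BJ)/def2-SVP. Each further level keeps those structures as they stand and computes only a new energy on them, as a single point. That leaves three open questions. How high is the barrier at the geometry's own level? What does each further level give? How far does each of those numbers lie from the first one?

What follows is electronic energy at B3LYP-D3(BJ)/def2-SVP in the gas phase wherever nothing else is named, with each barrier counted from the separated molecules. The calculation gives this step a barrier in electronic energy above the separated molecules at B3LYP-D3(BJ)/def2-SVP in the gas phase that comes to 15.2 kcal/mol. The overall balance of the step is a reaction energy in electronic energy between the separate, relaxed molecules of the two sides at B3LYP-D3(BJ)/def2-SVP in the gas phase that comes to -36.4 kcal/mol.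

Now for the next level: a single point on those structures yields a barrier in electronic energy above the separated molecules at PBE0-D3(BJ)/def2-SVP//B3LYP-D3(BJ)/def2-SVP in the gas phase that comes to 13.5 kcal/mol. For the overall balance, the same level has a reaction energy in electronic energy between the separate, relaxed molecules of the two sides at PBE0-D3(BJ)/def2-SVP//B3LYP-D3(BJ)/def2-SVP in the gas phase that comes to -44.2 kcal/mol. How far has the barrier moved? In electronic energy in the gas phase, the change from B3LYP-D3(BJ)/def2-SVP to PBE0-D3(BJ)/def2-SVP//B3LYP-D3(BJ)/def2-SVP lowers the barrier, counted from the separated molecules, by 1.7 kcal/mol.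

Now change the basis set as well, which brings us to PBE0-D3(BJ)/def2-TZVP. Here the step shows a barrier in electronic energy above the separated molecules at PBE0-D3(BJ)/def2-TZVP//B3LYP-D3(BJ)/def2-SVP in the gas phase that comes to 14.6 kcal/mol. Its overall balance stands at a reaction energy in electronic energy between the separate, relaxed molecules of the two sides at PBE0-D3(BJ)/def2-TZVP//B3LYP-D3(BJ)/def2-SVP in the gas phase that comes to -40.4 kcal/mol. And the shift for this level? In electronic energy in the gas phase, the change from B3LYP-D3(BJ)/def2-SVP to PBE0-D3(BJ)/def2-TZVP//B3LYP-D3(BJ)/def2-SVP moves the barrier, counted from the separated molecules, by 0.6 kcal/mol, which counts as about the same.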